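`CC(C)/[CH:4]=[S+:5]/[O-:3].C[C:2](C=O)=[CH2:7]`

The bonds of this step change in a ring of five reacting atoms at the saddle point: C4, S5, O3, C2 and C7. The reaction as drawn is `CC(C)/[CH:4]=[S+:5]/[O-:3].C[C:2](C=O)=[CH2:7]>>CC(C)[C@H:4]1[S:5][O:3][C@@:2](C)(C=O)[CH2:7]1`. Take the left side one partner at a time.

One partner, `CC(C)/[CH:4]=[S+:5]/[O-:3]`, is a sulfine: carbon C4 is joined by a double bond to sulfur S5, and oxygen O3 sits on that sulfur. C4 carries one hydrogen and an isopropyl group, S5 bears the formal positive charge and O3 the formal negative charge. That gives a three-atom unit whose two ends are C4 and O3.

The other partner, `[CH2:7]=[C:2](C)C=O`, is an unsaturated aldehyde with a carbon-carbon double bond between C2 and C7. C7 is a methylene end, and C2 carries a methyl group and the aldehyde group.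

Which end of the three-atom unit meets which end of the double bond? The product `CC(C)[C@@H:4]1[CH2:7][C@:2](C)(C=O)[O:3][S:5]1` has C4 bonded to C7 and O3 bonded to C2. So C4-C7 and O3-C2 are the two bonds that form, and no bond breaks. C4-S5 drops to a single bond, and C7-C2 drops to a single bond. S5-O3 is drawn as a single bond on both sides of the arrow, and the formal charges on S5 and O3 are gone in the drawn product.

Count the bonds in the product as a check. C4, C2 and C7 each have four single bonds, while S5 and O3 each have two. The product is a saturated ring of five atoms with sulfur and oxygen side by side, the isopropyl group on C4, and the methyl and aldehyde groups on C2. The aldehyde group takes no part in the drawn change, and its carbon-oxygen double bond stands on both sides. C4 and C2 are stereocentres in the product as drawn. The transition state of this step is endo, with the aldehyde carbonyl group s-trans to the reacting C7-C2 double bond.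

No structure was relaxed in a solvent: each number there rests on single points at the gas-phase geometries and is set against the gas phase; energies are electronic, at B3LYP-D3(BJ)/def2-SVP, the barrier counted from the complex of the two partners; 0.5 kcal/mol or less counts as about the same. The calculation gives this step a barrier of 10.8 kcal/mol in the gas phase. With the conductor-like model, acetonitrile raises the barrier by 0.2 kcal/mol; toluene raises it by 0.1 kcal/mol: both count as about the same as in the gas phase. With SMD, acetonitrile lowers the barrier by 0.2 kcal/mol; toluene leaves it unchanged to the tenth of a kcal/mol: both count as about the same as in the gas phase. Which of the two continuum models is used, the conductor-like one or SMD, moves the barrier by no more than 0.5 kcal/mol for either solvent. Charges are IAO charges. The labelled atoms are the five ring atoms as drawn, C4, S5 and O3 of the sulfine and C2 and C7 of the aldehyde partner; at them C4-C7 and O3-C2 form, C4-S5 drops to a single bond and C7-C2 drops to a single bond. At the transition state the labelled atoms bear 0.31 e less charge, signs aside, than at the reactant end of the path. Take 100 steps computed alike whose labelled atoms bear over 0.10 e less charge, signs aside, at the transition state: acetonitrile in the conductor-like model lowers the barrier in 31 of them, leaves it about the same in 35 and raises it in 34; this step is among the 35 with about the same barrier; in SMD acetonitrile leaves this step's barrier about the same. Oxidised sulfur needs a larger basis than def2-SVP. This step's gas-phase barrier is better taken from ωB97M-V/def2-TZVP, which on the same geometries gives 19.8 kcal/mol.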